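From `C[O:4][CH:2](N)[C:3](C)(O)[C:1](N)=O>>C[O:4][C:3](C)(O)[CH:2](N)[C:1](N)=O` the forecaster inferred a double shift of two groups between C2 and C3 in one motion. Both structures are neutral, and neither holds a ring. In the reactant, C2 bears the methoxy oxygen O4, an amino group and a hydrogen, while C3 bears a methyl group, a hydroxyl group and the carbamoyl carbon C1. In the product, C3 bears O4 along with its methyl and hydroxyl groups, and C2 bears the amino group, the hydrogen and C1. The methyl group on O4 stays with that oxygen throughout, and the carbonyl oxygen and amide nitrogen stay with C1. Across the step, C2-C1 and C3-O4 form, while C3-C1 and C2-O4 break. The reacting atoms form a ring of four atoms at the transition state.

The forecaster reasoned that such a step in a neutral closed-shell molecule would be costly. It reasoned that both groups would have to pass through bridged positions with partial bonds to both carbons. The amino group on C2 and the hydroxyl group on C3 should help, each on its own side. The carbamoyl carbon might sit in a three-centre arrangement, and the methoxy oxygen might bridge the two carbons. The forecaster concluded that these aids would offset only part of the cost. The forecaster judged reactant and product to be of similar type. It inferred that the reaction would be close to thermoneutral and that the transition state would sit near the midpoint. The forecaster pictured both groups bridging the two carbons almost symmetrically, with C2-C1 long and C2-O4 stretched.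

The discussion can now pass from the drawing to the computed path, and a convention is needed for its energies: unless something else is named, an energy here is an electronic energy at ωB97M-V/def2-TZVP on geometries from B3LYP-D3(BJ)/def2-SVP in the gas phase, and a barrier is counted from the minimum at the reactant end of the path. How high is the climb to the transition state? The calculation gives a 91.8 kcal/mol barrier in electronic energy above the minimum at the reactant end of the path at ωB97M-V/def2-TZVP//B3LYP-D3(BJ)/def2-SVP in the gas phase. The blind forecast of 57.0 kcal/mol for the barrier in electronic energy above the minimum at the reactant end of the path at ωB97M-V/def2-TZVP//B3LYP-D3(BJ)/def2-SVP in the gas phase came out 34.8 kcal/mol too low. The two ends of the path are separated by a reaction energy of 0.1 kcal/mol in electronic energy between the minima at the two ends of the path at ωB97M-V/def2-TZVP//B3LYP-D3(BJ)/def2-SVP in the gas phase.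

The geometry of the four-membered arrangement comes next, one bond at a time. The new carbon-carbon bond comes with a C2-C1 distance of 1.55 Å at the product end of the path and a C2-C1 distance of 2.21 Å at the transition state. The forecast of 2.12 Å for C2-C1 came out 0.09 Å too short, which counts as a hit. The departing oxygen starts from a C2-O4 distance of 1.43 Å at the reactant end of the path and reaches a C2-O4 distance of 2.22 Å at the transition state. For this carbon-oxygen contact, the forecast of 1.95 Å for C2-O4 came out 0.27 Å too short. The remaining two bonds complete the description. The carbamoyl carbon starts from a C3-C1 distance of 1.55 Å at the reactant end of the path and stands at a C3-C1 distance of 2.25 Å at the transition state. The methoxy oxygen meets its new partner at a C3-O4 distance of 2.28 Å and then settles at a C3-O4 distance of 1.43 Å at the product end of the path.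

Distances alone leave open how much bonding survives in this arrangement, and two further measures address that question. Throughout this discussion, by bond order is meant the Wiberg bond order in the IAO basis, by charge the IAO charge, at B3LYP-D3(BJ)/def2-SVP. Of the two bonds that break, the bond order of C3-C1 at the transition state, 0.23, is larger than that of C2-O4, 0.16. Of the two that form, the bond order of C3-O4 at the transition state, 0.13, is smaller than that of C2-C1, 0.25.

The atoms of the ring can be followed as well, each one from the start of the path to the transition state. The oxygen carries a charge of -0.41 e on O4 at the reactant end of the path and then a charge of -0.68 e on O4 at the transition state. The migrating carbon shows a charge of 0.42 e on C1 at the reactant end of the path and then a charge of 0.30 e on C1 at the transition state. The two carbons of the central axis complete the set. One has a charge of 0.18 e on C2 at the reactant end of the path and then a charge of 0.08 e on C2 at the transition state, and the other has a charge of 0.17 e on C3 at the reactant end of the path and then a charge of 0.33 e on C3 at the transition state.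

How far has each bond come? C2-O4 stands at 86% of its change in bond order, and C3-C1 stands at 74% of its change in bond order. C2-C1 stands at 27% of its change in bond order, and C3-O4 stands at 12% of its change in bond order. The sequence can be stated for three pairs of bonds. Along the path C2-C1 lags behind C2-O4. Along the path C3-C1 changes before C3-O4, and along the path C2-O4 changes before C3-O4. The path has a single stage, and the four bonds show a synchronicity of 0.59 at the transition state. The four forming and breaking bonds have made 50% of their change in bond order on average at the transition state. On the location of the saddle point along the path, the blind forecast that the transition state would be central holds: the saddle point is central.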